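Student: My paper quotes one barrier for this cycloaddition, so how far does that number depend on the level at which it is given?

Let us begin with the two molecules as they are drawn. The first, `Br[C:5]#[N+:1][O-:2]`, is a chain of four atoms: a bromine sits on C5, C5 is triply bonded to N1, N1 carries a formal positive charge, and the terminal O2 carries the negative one. The second, `CC(=O)O[C:7]1=[CH:3]CCC1`, is a five-membered carbon ring with one double bond, C7-C3. C7 bears an acetoxy group through its oxygen, while C3 bears a hydrogen. In the product, `CC(=O)O[C@@:7]12CCC[C@@H:3]1[O:2][N:1]=[C:5]2Br`, two bonds are new. C5-C7 forms, which joins the carbon that holds the bromine to the carbon that holds the acetoxy group. O2-C3 forms, which joins the terminal oxygen to the carbon with the hydrogen. C5-N1 drops to a double bond, and C7-C3 drops to a single bond that the two rings of the product share. At the saddle point the reacting atoms form a ring of five atoms: C5, N1, O2, C3 and C7.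

The saddle point and the minima on both sides were optimised at one level, and every other level is a single point on those geometries. For the convention, the level is B3LYP-D3(BJ)/def2-SVP in the gas phase and the energies are given in electronic energy, unless something else is named; a barrier is counted from the separated molecules.

How high is the climb at the geometry's own level, and what does each of the other levels give for it? Taking the geometry's own level as the start and then going through the others by name, on the geometries optimised at B3LYP-D3(BJ)/def2-SVP, the saddle point's and those of the minima on both sides, the barrier in electronic energy above the separated molecules in the gas phase comes to 6.8 kcal/mol at B3LYP-D3(BJ)/def2-SVP, 12.7 kcal/mol at B3LYP/6-31G(d), 8.3 kcal/mol at B3LYP-D3(BJ)/def2-TZVP, 8.0 kcal/mol at PBE0-D3(BJ)/def2-SVP, 9.4 kcal/mol at PBE0-D3(BJ)/def2-TZVP and 10.9 kcal/mol at ωB97M-V/def2-TZVP.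

What is released once both new bonds are closed? At the geometry's own level the two sides are separated by a reaction energy in electronic energy between the separate, relaxed molecules of the two sides at B3LYP-D3(BJ)/def2-SVP in the gas phase that comes to -53.7 kcal/mol. The single point named at the end of the series yields a reaction energy in electronic energy between the separate, relaxed molecules of the two sides at ωB97M-V/def2-TZVP//B3LYP-D3(BJ)/def2-SVP in the gas phase that comes to -61.8 kcal/mol.

Now to your question proper: which way, and by how much, does each level differ from the starting one? I take them in the same order. To begin, going from B3LYP-D3(BJ)/def2-SVP to B3LYP/6-31G(d)//B3LYP-D3(BJ)/def2-SVP, in electronic energy in the gas phase, raises the barrier, counted from the separated molecules, by 5.9 kcal/mol. Next, going from B3LYP-D3(BJ)/def2-SVP to B3LYP-D3(BJ)/def2-TZVP//B3LYP-D3(BJ)/def2-SVP, in electronic energy in the gas phase, raises the barrier, counted from the separated molecules, by 1.5 kcal/mol. With the other hybrid, going from B3LYP-D3(BJ)/def2-SVP to PBE0-D3(BJ)/def2-SVP//B3LYP-D3(BJ)/def2-SVP, in electronic energy in the gas phase, raises the barrier, counted from the separated molecules, by 1.2 kcal/mol. Then, going from B3LYP-D3(BJ)/def2-SVP to PBE0-D3(BJ)/def2-TZVP//B3LYP-D3(BJ)/def2-SVP, in electronic energy in the gas phase, raises the barrier, counted from the separated molecules, by 2.5 kcal/mol. Finally, going from B3LYP-D3(BJ)/def2-SVP to ωB97M-V/def2-TZVP//B3LYP-D3(BJ)/def2-SVP, in electronic energy in the gas phase, raises the barrier, counted from the separated molecules, by 4.1 kcal/mol.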